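Look at the left side of `O=[C:7]1[O:9][CH2:1][CH:5]1O>>O[CH:5]=[CH2:1].O=[C:7]=[O:9]`: on C7 you find a doubly bonded oxygen, next to it on C5 a hydroxyl group and one hydrogen, and C1 is a methylene carbon bonded to the ring oxygen O9. The class of this step gathers steps that start from one molecule, drawn from two public data sets and recomputed at one level, in each of which, as here, a carbon-carbon bond breaks, a carbon-oxygen bond breaks, a carbon-carbon single bond becomes a double bond and a carbon-oxygen single bond becomes a double bond. The class takes in which changing bonds share an atom and leaves out all else in a structure; in size the members go up to 9 non-hydrogen atoms. What is this starting molecule? It is a cyclic ester with four ring atoms: C7 is the ester carbon, O9 is the ester oxygen, and C5 and C1 complete the ring. Which bonds change? All four bonds of the ring do. C5-C7 breaks and C1-O9 breaks, and the one molecule comes apart into two. What is new on each side? C5-C1 rises to a double bond, and that is the new bond of vinyl alcohol, `[CH2:1]=[CH:5]O`, where C5 now bears the hydroxyl group, one hydrogen and the double bond, and C1 bears two hydrogens. C7-O9 rises to a double bond, and that is the new bond of carbon dioxide, `O=[C:7]=[O:9]`, where C7 now bears two doubly bonded oxygens, O9 and the oxygen it carried from the start. B3LYP-D3(BJ)/def2-SVP, gas phase, for energies, geometries and harmonic frequencies alike; in this class one molecule passes through the saddle point, and both barriers count from the minimum at the reactant end of the path. The energy that vibrations keep at absolute zero, the zero-point energy, differs between starting point and saddle point: that difference is added to the electronic barrier. The electronic barrier of this step, 38.4 kcal/mol, becomes 35.7 kcal/mol with zero-point energy: the correction amounts to -2.7 kcal/mol. Among 90 steps of this class the correction runs from -4.0 kcal/mol to -2.4 kcal/mol in four cases of five, with -3.1 kcal/mol as its median; the step told here lies inside that range. For a further step of the class: its electronic barrier less 3.1 kcal/mol, margin 0.9 kcal/mol: enough in at least four of five counted steps. What the median correction gives here, 35.3 kcal/mol, misses the computed 35.7 kcal/mol by 0.4 kcal/mol: inside the margin.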